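On seeing the structures, the forecaster thought of a cycloaddition between a butadiene and an alkene. The drawing itself fixes the bookkeeping. Partner A is `[CH2:2]=[CH:5]/[CH:6]=[CH:9]/C1CC1`, which bears C2, C5, C6 and C9, and partner B is `N#C/[CH:7]=[CH:3]/C#N`, which bears C3 and C7. A cyclopropyl ring sits on C9, C2 is an unsubstituted methylene end, and C3 and C7 each carry one cyano group. C2-C7 forms and C9-C3 forms, so a six-membered carbocycle closes. In the drawn product C5-C6 rises to a double bond, while C2-C5 drops to a single bond, C6-C9 drops to a single bond and C7-C3 drops to a single bond.

The forecaster reasoned that the two cyano groups would pull down the accepting orbital of the alkene. It reasoned that the cyclopropyl group would donate into the four-carbon chain and push up its donor orbital. With that pairing the barrier was expected to lie below that of an unactivated pair. For the geometry, the forecaster argued that the substituted terminus would be encumbered and would carry the smaller frontier coefficient. The contact at the methylene end was therefore expected to be the tighter of the two. The forecaster judged that the cyano groups, one on each alkene carbon, would give no bias of their own. The reaction was expected to release much energy, which should pull the transition state toward the reactant side. Yet the forecaster thought that its partial bonds would already stand for much progress, and it concluded that the transition state should be called central.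

The optimised saddle point, in which the reacting atoms form a ring of six, has C2-C7 at 2.20 Å at the transition state. For this contact, the forecast of 2.15 Å for C2-C7 is 0.05 Å shorter than the calculated value and counts as a hit. At the cyclopropyl-bearing terminus the same structure shows C9-C3 at 2.31 Å. The forecast of 2.35 Å for C9-C3 is 0.04 Å longer than the calculated value and counts as a hit.

Energies need a convention: what follows is electronic energy at ωB97X-D/def2-SVP on geometries from B3LYP-D3(BJ)/def2-SVP in the gas phase wherever nothing else is named, with each barrier counted from the separated molecules. On the geometry level itself the calculation finds a barrier in electronic energy above the separated molecules at B3LYP-D3(BJ)/def2-SVP in the gas phase that comes to 8.6 kcal/mol. The decomposition of that value is as follows: the 19.8 kcal/mol of electronic energy to distort partner A, the 11.4 kcal/mol of electronic energy to distort partner B and the electronic interaction energy of -22.6 kcal/mol between them add up to the barrier of 8.6 kcal/mol in electronic energy above the separated molecules at B3LYP-D3(BJ)/def2-SVP in the gas phase. The single-point energy then yields a barrier in electronic energy above the separated molecules at ωB97X-D/def2-SVP//B3LYP-D3(BJ)/def2-SVP in the gas phase that comes to 12.1 kcal/mol. Regarding the height of this climb, the blind forecast of 16.0 kcal/mol for the barrier in electronic energy above the separated molecules at ωB97X-D/def2-SVP//B3LYP-D3(BJ)/def2-SVP in the gas phase lies 3.9 kcal/mol over the calculated value.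

The remaining question is how far the bonding has changed at the saddle point, and here bond orders are Wiberg bond orders in the IAO basis and charges are IAO charges, at B3LYP-D3(BJ)/def2-SVP. In the computed wavefunction C2-C7 has made 39% of its change in bond order at the transition state, and C9-C3 has made 32% of its change in bond order. The summary measure is that on average the two forming bonds stand at 35% of their change in bond order. As to the place of the saddle point along the path, the blind forecast that the transition state would be central does not hold: the transition state is early.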